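Here is what the forecaster saw, and you see the same thing: `CC[N:3](Cc1ccccc1)Cc1ccc(cc1)-c1nc2c(cccc2)o1.C([CH2:4][Br:6])=C>>C=C[CH2:4][N@@+:3](CC)(Cc1ccccc1)Cc1ccc(-c2nc3ccccc3o2)cc1.[Br-:6]`. What was its first thought? The forecaster reasoned that the lone pair on N3 would attack C4 from the back side and expel bromide. In kind, the step is a displacement of halide from an alkyl halide by a tertiary amine.

You can read the rest off the drawing. N3 carries an ethyl group, a benzyl group and a second benzyl group whose ring bears a benzoxazolyl group. C4 is the methylene carbon of the allyl bromide, next to the vinyl group, and Br6 is bonded to it. N3-C4 forms and C4-Br6 breaks. On the left stand two neutral molecules; on the right stand a cation, with N3 bonded to four carbons, and a bromide anion.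

What would that change cost? The forecaster reasoned that two neutral molecules would become an ion pair here. It argued that the separating charges would be held only by their mutual attraction and by the polarisability of the molecule. It expected a late transition state and a barrier raised by that charge separation. It thought the vinyl group should lower the barrier somewhat, and it judged the remote ring to have a small electronic effect on N3. The forecaster reasoned that joining two molecules into one would add its own free-energy cost to the electronic barrier.

And the bonds? The forecaster expected C4-Br6 to be stretched well beyond its normal length in so late a transition state. It expected N3-C4 to be fairly short, but it thought the groups on N3 would keep that bond somewhat longer than in a small amine.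

Time to turn to the calculation. The source of coordinates and energies is OrbMol v2, a neural network potential. Gas-phase free energy (1 atm, 298 K, low modes after Grimme) is meant, counted from the isolated molecules, unless said otherwise. How high is the climb? For this step the calculation finds a barrier of 40.8 kcal/mol. The blind guess of 28.0 kcal/mol for the barrier lay 12.8 kcal/mol too low. The path was traced from one starting conformer.

Next question: how far have the two bonds come at the transition state? GFN2-xTB supplied both the charges and the Wiberg bond orders. The saddle point carries a bond order of 0.36 for N3-C4 in the transition state beside a bond order of 0.42 for C4-Br6.

What about the lengths, taking the bond that breaks? The computed geometries show a C4-Br6 length of 1.96 Å at the reactant end of the path, and the saddle point shows a C4-Br6 separation of 2.60 Å at the saddle. The guess of 2.50 Å for C4-Br6 proved 0.10 Å too short.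

Now turn to the bond that forms. Here you read N3-C4 measuring 1.53 Å at the path's end, and beside it N3-C4 measuring 1.99 Å at the saddle. The forecast of 2.08 Å for N3-C4 lay 0.09 Å too long. The potential was built to copy ωB97M-V/def2-TZVPD.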